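`C/[N+:3]([O-:8])=[CH:1]/C#N.CCS(=O)(=O)[C:2]#[N:9]`

Two bonds have to be made, C1-N9 and O8-C2, in the step `C/[N+:3]([O-:8])=[CH:1]/C#N.CCS(=O)(=O)[C:2]#[N:9]>>CCS(=O)(=O)[C:2]1=[N:9][C@H:1](C#N)[N:3](C)[O:8]1`. The drawing marks no bond as broken outright. C1-N3 drops to a single bond, and N9-C2, a triple bond on the left, stands as a double bond on the right. N3-O8 is drawn as a single bond on both sides.

The structures show what each atom brings. In the nitrone, C1 carries a hydrogen and a cyano group and is double-bonded to N3. N3 carries a methyl group and O8, with a positive formal charge on N3 and a negative one on O8. In the partner, C2 is triply bonded to N9 and singly bonded to the sulfur of the ethylsulfonyl group. The cyano group on C1 keeps its drawn form on both sides. In the product, C1 is bonded to a hydrogen, the cyano group, N3 and N9, and the drawing gives this centre a defined configuration. The product has a five-membered ring and is drawn with no formal charges.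

The step drawn here, read from left to right, is a 1,3-dipolar cycloaddition of a nitrone to a cyano group.

The path can now be followed from the reactant end. Throughout, unless something else is named, an energy here is an electronic energy at B3LYP-D3(BJ)/def2-SVP in the gas phase and a barrier is counted from the complex of the two partners. By bond order is meant the Wiberg bond order in the IAO basis.

The atoms to watch are the pairs C1, N9 and O8, C2. 49% into the stretch of the path in which the bonds change, the electronic energy at B3LYP-D3(BJ)/def2-SVP in the gas phase stands at 19.5 kcal/mol above the complex of the two partners; C1-N9 is 2.15 Å long (bond order 0.31), O8-C2 is 1.81 Å long (0.46).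

Where does the transition state lie? The transition state lies at 53% of the stretch of the path in which the bonds change.

How high is it? The saddle point stands at a barrier that comes to 19.7 kcal/mol in electronic energy above the complex of the two partners at B3LYP-D3(BJ)/def2-SVP in the gas phase. Beside it stands a barrier that comes to 19.7 kcal/mol in electronic energy above the complex of the two partners at ωB97M-V/def2-TZVP//B3LYP-D3(BJ)/def2-SVP in the gas phase.

How far have the bond changes come at this saddle point? Judged by how far the bond changes have come at the transition state, 41% on average (under 40% early, over 60% late), the transition state is central; the per cent of the stretch says where it lies on the way, which is another measure. The path runs in one stage.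

On the product side of the transition state, the atoms to look at are again C1 and N9, O8 and C2. 75% into the stretch of the path in which the bonds change, the electronic energy at B3LYP-D3(BJ)/def2-SVP in the gas phase stands at 11.6 kcal/mol above the complex of the two partners; C1-N9 is 1.89 Å long (bond order 0.65), O8-C2 is 1.51 Å long (0.84). From the point at 75% of that stretch the energy has 22.5 kcal/mol yet to fall to the minimum at the product end of the path. The step has a -10.9 kcal/mol reaction energy in electronic energy between the minima at the two ends of the path at B3LYP-D3(BJ)/def2-SVP in the gas phase.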